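The ring in which the bonds change at the saddle point of `C1CCN([C:6]([CH2:4][CH2:1][CH:7]=[CH2:2])=[CH2:5])C1>>C1CCN([C:6](=[CH2:4])[CH2:5][CH2:2][CH:7]=[CH2:1])C1` has six atoms, C5, C6, C4, C1, C7 and C2, and its shape is a boat. Followed along the reactant, these six carbons form an open chain: the methylene end C5, the alkene carbon C6, the two methylene groups C4 and C1, the alkene carbon C7 and the methylene end C2. The chain therefore carries a double bond at each end, C6-C5 and C2-C7, and its middle bond is C1-C4. C4 is bonded to C6 and C1 is bonded to C7, and both are allylic carbons. This is the skeleton of a Cope rearrangement. The one substituent on the chain is a pyrrolidine ring, bonded through its nitrogen to C6; this five-membered ring consists of the nitrogen and four methylene groups, and it takes no part in the bond changes as drawn. C7 bears a single hydrogen, and C2 and C5, the two chain ends, each bear two. Joining the two ends gives the new bond: C2-C5 forms. In the same step C1-C4 breaks, which cuts the chain at its middle. The double bonds move as well: C7-C1 rises to a double bond and C4-C6 rises to a double bond, and C2-C7 drops to a single bond and C6-C5 drops to a single bond. The product is again a chain with a double bond at each end: C4 and C1 are now the methylene ends, C5 and C2 are the two methylene groups in the middle, and the nitrogen stays on C6. Drawn without labels, both sides are the same compound, `C=CCCC(=C)N1CCCC1`, and the labels alone tell the two apart. How high is the barrier to this exchange of bonds? No structure was relaxed in a solvent: each number there rests on single points at the gas-phase geometries and is set against the gas phase; energies are electronic, at B3LYP-D3(BJ)/def2-SVP, the barrier counted from the minimum at the reactant end of the path; 0.5 kcal/mol or less counts as about the same. For this step the calculation finds a barrier of 36.2 kcal/mol in the gas phase. With the conductor-like model, acetonitrile raises the barrier by 0.3 kcal/mol; toluene raises it by 0.1 kcal/mol: both count as about the same as in the gas phase. With SMD, acetonitrile raises the barrier by 0.1 kcal/mol; toluene leaves it unchanged to the tenth of a kcal/mol: both count as about the same as in the gas phase. Which of the two continuum models is used, the conductor-like one or SMD, moves the barrier by no more than 0.5 kcal/mol for either solvent. Charges are IAO charges. The labelled atoms are the six chain carbons C5, C6, C4, C1, C7 and C2, at which C2-C5 forms, C1-C4 breaks, C7-C1 and C4-C6 rise to double bonds, and C2-C7 and C6-C5 drop to single bonds. Signs aside, the labelled atoms bear about as much charge at the transition state as at the reactant end of the path. Take 100 steps computed alike whose labelled atoms bear about as much charge, signs aside, at the transition state: acetonitrile in the conductor-like model lowers the barrier in 51 of them, leaves it about the same in 33 and raises it in 16; this step is among the 33 with about the same barrier; in SMD acetonitrile leaves this step's barrier about the same.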